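What has to break and what has to be made when `COC(=O)[C:7]1=[CH:2][C@@H:1]2[C@@](C)(Br)C[C@H:4]1[O:3][C:8]2=O>>COC(=O)[C:7]1=[CH:4]C[C@](C)(Br)[CH:1]=[CH:2]1.O=[C:8]=[O:3]` runs from left to right?

Start with the bonds: C1-C8 and C4-O3 are the two that break. As drawn, from left to right, this step is a retro-Diels-Alder loss of carbon dioxide from the bicyclic adduct of a 2-pyrone and an alkene.

The reactant has two bridgehead carbons, C1 and C4, each bearing one hydrogen and joined to each other by three bridges of two atoms each. One bridge is the double bond between C2 and C7: C2 bears one hydrogen and is bonded to C1, while C7 bears the ester group and is bonded to C4. A second bridge is the cyclic ester: C1 is bonded to the carbonyl carbon C8, C4 is bonded to the ring oxygen O3, and C8 and O3 are bonded to each other. The third bridge runs from C1 through a carbon bearing a methyl group and a bromine atom, then through a methylene carbon, to C4.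

C8, O3 and the carbonyl oxygen leave as carbon dioxide, where O3-C8 rises to a double bond. What remains is a six-membered carbon ring with two double bonds: C1-C2 rises to a double bond, C7-C4 rises to a double bond, and C2-C7 drops to a single bond.

Electronic energies in the gas phase, barriers from the reactant at its lowest located minimum; both levels on geometries from B3LYP-D3(BJ)/def2-SVP. From M06-2X/def2-TZVP to ωB97M-V/def2-TZVP this step's barrier goes from 38.7 kcal/mol to 38.3 kcal/mol: by -0.4 kcal/mol. Among the 244 steps of its class computed alike the median move is -0.5 kcal/mol; between -0.7 kcal/mol and -0.2 kcal/mol lie eight of ten: this step lies inside that span. For a next step of this class computed alike, add the class's median to its barrier at M06-2X/def2-TZVP and allow 0.3 kcal/mol either way for the barrier at ωB97M-V/def2-TZVP: of the steps counted, eight of ten or more bear that out. This step itself: 38.7 kcal/mol at M06-2X/def2-TZVP against 38.3 kcal/mol at ωB97M-V/def2-TZVP, 0.4 kcal/mol apart; with the median added 38.2 kcal/mol, 0.1 kcal/mol apart: within the allowance. This step is one of the 244 steps counted.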